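For the step `N#CC[C:4]1=[C:5](C(F)(F)F)[C@@H:9]2CC[C@H:8]1[C:1]2=[O:2]>>N#CC[C:4]1=[CH:8]CC[CH:9]=[C:5]1C(F)(F)F.[C-:1]#[O+:2]`, in which C9-C1 and C8-C1 have to break, what barrier do two kinds of calculation give, and what does that say for a next step of the class?

The step drawn here, read from left to right, is a cheletropic loss of carbon monoxide from a cyclic ketone to a diene.

Let us take the bonds one at a time. C9-C1 and C8-C1 are the two bonds that break, and they are the two single bonds that hold the carbonyl carbon C1 in the reactant. No bond forms between atoms that were apart. The other changes lie in bonds already present. C9-C5 rises to a double bond. C4-C8 rises to a double bond. C5-C4 drops to a single bond. C1-O2 is a double bond in the ketone and a triple bond in the carbon monoxide that leaves.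

Now look at what carries these bonds. The reactant is a bicyclic ketone with seven ring carbons. C8 and C9 are the bridgeheads, and each bears one hydrogen. Three links join them: C1 alone, carrying O2; a pair of methylene groups; and the pair C4 and C5, double-bonded to each other. C4 is bonded to C8 and bears a methylene group with a cyano group on it. C5 is bonded to C9 and bears the trifluoromethyl group. Neither group stands on C8 or C9, the atoms that lose C1.

The new organic molecule is a six-membered ring, a cyclohexadiene, in which C8 and C9 each keep their one hydrogen and the two methylene groups stand unchanged. The departing carbon C1 now bears O2 alone, with a formal negative charge on C1 and a formal positive charge on O2.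

Barriers from the reactant at its lowest located minimum, in electronic energy, in the gas phase, on geometries optimised at B3LYP-D3(BJ)/def2-SVP. This step's barrier is 34.1 kcal/mol at B3LYP-D3(BJ)/def2-SVP and 37.1 kcal/mol at ωB97M-V/def2-TZVP: it moves by +3.0 kcal/mol. The class's own record, 378 steps computed alike: a median move of +2.5 kcal/mol, eight of ten from +1.2 kcal/mol to +3.4 kcal/mol: this step lies inside that span. The barrier at B3LYP-D3(BJ)/def2-SVP with the class's median added came within 1.3 kcal/mol of the barrier at ωB97M-V/def2-TZVP in eight of ten or more of these steps: allow for as much on a next step of the class. This step's own sum, 36.6 kcal/mol, misses its barrier at ωB97M-V/def2-TZVP by 0.5 kcal/mol: within the allowance.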